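`CO[c:8]1o[cH:4][cH:3][cH:5]1.C/[N:2]=[CH:9]/C1OCCO1`

The ring in which the bonds change is, at the saddle point, a ring of six reacting atoms, C8, C5, C3, C4, N2 and C9, and the step as drawn is `CO[c:8]1o[cH:4][cH:3][cH:5]1.C/[N:2]=[CH:9]/C1OCCO1>>CO[C@@:8]12O[C@@H:4]([CH:3]=[CH:5]1)[N:2](C)[C@H:9]2C1OCCO1`. Its shape at the saddle point is endo.

As drawn, from left to right, this step is a hetero-Diels-Alder reaction of a diene with a heterodienophile.

Which bonds must change? The five-membered ring on the left carries a methoxy group on C8, and its ring oxygen joins C8 to C4. The partner has a methyl group on N2 and, on C9, a ring with two oxygens. Two bonds form, C8-C9 and C4-N2. C9-N2 drops to a single bond. C8-C5 and C3-C4 drop to single bonds, and C5-C3 rises to a double bond. On the right, the ring oxygen bridges C8 and C4.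

Where do the structures come from? The saddle point and the minima on both sides were optimised at B3LYP-D3(BJ)/def2-SVP in gas phase, and every other level here is a single point on those structures. Two questions stay open. How far does the barrier differ from level to level? And how far does the reaction energy differ? Unless the sentence names something else, read every energy as electronic energy at B3LYP-D3(BJ)/def2-SVP in the gas phase and every barrier as measured from the separated molecules.

Which shift comes with a new basis set alone? Set against B3LYP-D3(BJ)/def2-SVP, B3LYP-D3(BJ)/6-31G(d)//B3LYP-D3(BJ)/def2-SVP moves the barrier, counted from the separated molecules, by 0.3 kcal/mol: the two values count as about the same; both barriers are in electronic energy in the gas phase.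

Which shift comes with a new functional on the same basis set? Set against B3LYP-D3(BJ)/def2-SVP, ωB97X-D/def2-SVP//B3LYP-D3(BJ)/def2-SVP raises the barrier, counted from the separated molecules, by 1.9 kcal/mol; both barriers are in electronic energy in the gas phase.

And with that new functional on the two remaining basis sets? Set against B3LYP-D3(BJ)/def2-SVP, ωB97X-D/6-311+G(d,p)//B3LYP-D3(BJ)/def2-SVP raises the barrier, counted from the separated molecules, by 5.2 kcal/mol; both barriers are in electronic energy in the gas phase. Set against B3LYP-D3(BJ)/def2-SVP, ωB97X-D/def2-TZVP//B3LYP-D3(BJ)/def2-SVP raises the barrier, counted from the separated molecules, by 8.1 kcal/mol; both barriers are in electronic energy in the gas phase.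

How high is the barrier itself at each level? The calculation starts with a barrier of 22.5 kcal/mol above the separated molecules, in electronic energy at B3LYP-D3(BJ)/def2-SVP in the gas phase. The first single point brings a barrier of 22.2 kcal/mol above the separated molecules, in electronic energy at B3LYP-D3(BJ)/6-31G(d)//B3LYP-D3(BJ)/def2-SVP in the gas phase. The second single point yields a barrier of 24.4 kcal/mol above the separated molecules, in electronic energy at ωB97X-D/def2-SVP//B3LYP-D3(BJ)/def2-SVP in the gas phase. The third comes out as a barrier of 27.7 kcal/mol above the separated molecules, in electronic energy at ωB97X-D/6-311+G(d,p)//B3LYP-D3(BJ)/def2-SVP in the gas phase. The fourth closes this series with a barrier of 30.6 kcal/mol above the separated molecules, in electronic energy at ωB97X-D/def2-TZVP//B3LYP-D3(BJ)/def2-SVP in the gas phase.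

What lies between the two sides of the step, level by level? The calculation opens this series with a reaction energy that comes to -5.4 kcal/mol between the separate, relaxed molecules of the two sides, in electronic energy at B3LYP-D3(BJ)/def2-SVP in the gas phase. The first single point brings a reaction energy that comes to -5.4 kcal/mol between the separate, relaxed molecules of the two sides, in electronic energy at B3LYP-D3(BJ)/6-31G(d)//B3LYP-D3(BJ)/def2-SVP in the gas phase. The second yields a reaction energy that comes to -11.0 kcal/mol between the separate, relaxed molecules of the two sides, in electronic energy at ωB97X-D/def2-SVP//B3LYP-D3(BJ)/def2-SVP in the gas phase. The third comes out as a reaction energy that comes to -6.9 kcal/mol between the separate, relaxed molecules of the two sides, in electronic energy at ωB97X-D/6-311+G(d,p)//B3LYP-D3(BJ)/def2-SVP in the gas phase. The fourth closes with a reaction energy that comes to -3.5 kcal/mol between the separate, relaxed molecules of the two sides, in electronic energy at ωB97X-D/def2-TZVP//B3LYP-D3(BJ)/def2-SVP in the gas phase.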